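Here are the bonds to be made and broken, each reacting atom carrying its label: `[CH:9]#[N+:6][S-:2].N#CC[N:3]=[CH2:1]>>N#CC[N:3]1[CH:9]=[N:6][S:2][CH2:1]1`. The step drawn here, read from left to right, is a 1,3-dipolar cycloaddition of a nitrile sulfide to an imine.

C9-N3 and S2-C1 are the two new bonds on the product side, and no bond is gone altogether. As drawn, C9-N6 goes from a triple bond to a double bond, and N3-C1 drops to a single bond. On the left stands the nitrile sulfide, a chain of three atoms: C9 carries one hydrogen, N6 a formal plus charge and S2 a formal minus charge. Beside it stands the imine, whose C1 is a methylene end and whose N3 carries a cyanomethyl group. On the right stands one neutral molecule with a five-membered ring. In that product, C1 is bonded to both N3 and S2, N6 is bonded to both C9 and S2, and N3 has three carbons attached.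

Each reaction energy is taken between the separate, relaxed molecules of the two sides; one set of geometries, optimised at B3LYP-D3(BJ)/def2-SVP, serves both levels; the comparison is of electronic energies in the gas phase. This step's reaction energy reads -47.4 kcal/mol at M06-2X/def2-TZVP and -51.0 kcal/mol at ωB97M-V/def2-TZVP, a shift of -3.6 kcal/mol. Within the class, over 69 counted steps, the same change of level shifts the reaction energy by -4.5 kcal/mol in the median, by -5.3 kcal/mol to -3.7 kcal/mol in eight of ten; this step, one of those counted, lies over that span. On a further step of the class, take 4.5 kcal/mol off the value at M06-2X/def2-TZVP, and the result estimates its reaction energy at ωB97M-V/def2-TZVP, give or take 0.8 kcal/mol, that span's farthest reach from its median; the margin tells how well the one level can stand in for the other in this class, not how accurate either is. Worked on this step, -47.4 kcal/mol less 4.5 kcal/mol makes -51.9 kcal/mol; the calculation at ωB97M-V/def2-TZVP has -51.0 kcal/mol, 0.9 kcal/mol away, outside the margin.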